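How high is the barrier of the step `CCC(=O)[C:9](=[O:4])[CH:8]=[C:6]=[O:10].C[C:1](C(F)(F)F)=[O:7]>>CCC(=O)[C:9]1=[CH:8][C:6](=[O:10])[O:7][C@:1](C)(C(F)(F)F)[O:4]1`, and what does its transition state look like?

The forecaster could see the structures, the bonds that change, the level and the medium; it could see no number of the calculation. The step drawn here, read from left to right, is a [4+2] cycloaddition of an alpha-oxoketene with a carbonyl compound to a 1,3-dioxin-4-one. Partner A is `CCC(=O)[C:9](=[O:4])[CH:8]=[C:6]=[O:10]`, which bears O4, C6, C8, C9 and O10, and partner B is `C[C:1](=[O:7])C(F)(F)F`, which bears C1 and O7. Read off the drawing, O4 is bonded to C9, C9 is joined to C8, C8 is joined to C6, and C6 carries O10. C1 is doubly bonded to O7 and bears a methyl group and the trifluoromethyl group. The new bonds are O4-C1 and C6-O7. C9-C8 rises to a double bond, O4-C9 drops to a single bond, C8-C6 drops to a single bond and C1-O7 drops to a single bond. The drawn product holds a six-membered ring.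

The forecaster reasoned that C6 would be the most electrophilic site in partner A and that O7 would be a decent nucleophile. It expected C6-O7 to be well advanced at the transition state. The forecaster judged that O4 would be a weak nucleophile and that O4-C1 would remain long. It reasoned that the trifluoromethyl group would help O4-C1 by making C1 electrophilic and that the same group would slow the attack of O7. The forecaster thought these two effects would roughly cancel, and it guessed a figure for the barrier from that balance. It pictured the ketene part only partway out of linearity and concluded that the transition state would be central.

Turning to the calculation, energies are given in electronic energy with zero-point energy at ωB97M-V/def2-TZVP//B3LYP-D3(BJ)/def2-SVP in the gas phase, unless something else is named, and a barrier is counted from the separated molecules. The first question is the height of the barrier. Keeping the structures of the saddle point and of the minima on both sides as B3LYP-D3(BJ)/def2-SVP gave them, the barrier in electronic energy with zero-point energy above the separated molecules in the gas phase is 8.6 kcal/mol at B3LYP/6-31G(d), 4.9 kcal/mol at M06-2X/6-31G(d), 4.9 kcal/mol at ωB97X-D/def2-SVP and 7.6 kcal/mol at ωB97M-V/def2-TZVP. The blind forecast of 14.0 kcal/mol for the barrier in electronic energy with zero-point energy above the separated molecules at ωB97M-V/def2-TZVP//B3LYP-D3(BJ)/def2-SVP in the gas phase lies 6.4 kcal/mol over the calculated value.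

Two terms describe the partners at the saddle point. The electronic distortion energy of partner B at B3LYP-D3(BJ)/def2-SVP in the gas phase, 5.1 kcal/mol, is smaller than that of partner A, 15.0 kcal/mol. Against that distortion stands an electronic interaction energy of -19.9 kcal/mol between the two distorted partners at the transition state at B3LYP-D3(BJ)/def2-SVP in the gas phase. On the frontier orbitals, the gap from the HOMO of partner A to the LUMO of partner B at B3LYP-D3(BJ)/def2-SVP, 5.2 eV, and the gap from the HOMO of partner B to the LUMO of partner A at B3LYP-D3(BJ)/def2-SVP, 5.3 eV, are about the same. Over the whole step the calculation gives a -21.8 kcal/mol reaction energy in electronic energy with zero-point energy between the separate, relaxed molecules of the two sides at ωB97M-V/def2-TZVP//B3LYP-D3(BJ)/def2-SVP in the gas phase.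

Next comes the geometry of the saddle point, a structure with a single imaginary frequency of 193i cm-1. The optimised structure has an O4-C1 distance of 2.06 Å at the transition state. The forecast of 2.45 Å for O4-C1 is 0.39 Å longer than the calculated value. At the other ring closure stands a C6-O7 distance of 2.01 Å. The forecast of 1.75 Å for C6-O7 is 0.26 Å shorter than the calculated value. The path ends with an O4-C1 distance of 1.43 Å at the product end of the path and a C6-O7 distance of 1.39 Å.

How far have the bonds come at the saddle point? The bond orders are of Wiberg's kind, in the IAO basis and the charges are IAO charges, at B3LYP-D3(BJ)/def2-SVP. The two forming bonds appear as O4-C1 with a bond order of 0.23 at the transition state and C6-O7 with a bond order of 0.25. Within the chain of partner A the saddle point shows C9-C8 with a bond order of 1.27, C8-C6 with a bond order of 1.40 and O4-C9 with a bond order of 1.56. Partner B shows C1-O7 with a bond order of 1.61, and partner A also shows C6-O10 with a bond order of 2.07. As for the motion across the saddle point, O4-C1 makes up 36% of the stretching of the two forming bonds in the imaginary mode, and C6-O7 makes up 64% of the stretching of the two forming bonds in the imaginary mode. In terms of progress, O4-C1 has made 24% of its change in bond order at the transition state, and C6-O7 has made 25% of its change in bond order. On average the two forming bonds stand at 25% of their change in bond order. Setting the two bonds side by side, C6-O7 and O4-C1 are about equally far along at the transition state. Along the path the bonds change in one stage. As for the look of the transition state, the blind forecast that the transition state would be central does not hold: this is an early transition state.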